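Question: what happens along the path of `CC(C)[N:5]=[N+:7]=[N-:2].COC(=O)[C:4]#[N:3]>>COC(=O)[c:4]1[n:5](C(C)C)[n:7][n:2][n:3]1`, from the reactant end to the product end, and how high is its barrier?

At the reactant end of the path the atoms stand as drawn on the left, in two molecules. The azide `CC(C)[N:5]=[N+:7]=[N-:2]` is a chain of three nitrogen atoms, N5, N7 and N2. N5 carries the isopropyl group and is double-bonded to N7, the middle atom, which bears the formal plus charge. N2 stands at the end of the chain, double-bonded to N7, and bears the formal minus charge. The nitrile `COC(=O)[C:4]#[N:3]` has a triple bond between C4 and N3, and C4 carries the ester group, a methyl ester joined through its carbonyl carbon.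

On the right of the arrow stands the product `COC(=O)[c:4]1[n:3][n:2][n:7][n:5]1C(C)C`. Its ring has five members. The ring atoms run C4, N5, N7, N2, N3 and back to C4. The isopropyl group has stayed on N5 and the ester group on C4. Reading the two sides against each other, the ends of the azide chain become joined to the two atoms of the nitrile: N5 goes to C4, and N2 goes to N3.

The step drawn here, read from left to right, is a 1,3-dipolar cycloaddition of an organic azide to a nitrile.

The two new bonds are N5-C4 and N2-N3. What the structures leave open concerns energies and bond orders. What follows is electronic energy at B3LYP-D3(BJ)/def2-SVP in the gas phase wherever nothing else is named, with each barrier counted from the complex of the two partners. The bond orders are of Wiberg's kind, in the IAO basis and the charges are IAO charges.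

The pairs to watch are N5 with C4 and N2 with N3. In the calculation, at 24% of the stretch of the path in which the bonds change the electronic energy at B3LYP-D3(BJ)/def2-SVP in the gas phase is 18.5 kcal/mol above the complex of the two partners, with N5-C4 at 2.11 Å (bond order 0.21), N2-N3 at 2.41 Å (0.12).

Where does the transition state lie? The transition state lies at 43% of the stretch of the path in which the bonds change.

How high does the path climb? The calculation finds a barrier of 22.4 kcal/mol in electronic energy above the complex of the two partners at B3LYP-D3(BJ)/def2-SVP in the gas phase. Beside it stands a barrier of 25.6 kcal/mol in electronic energy above the complex of the two partners at ωB97M-V/def2-TZVP//B3LYP-D3(BJ)/def2-SVP in the gas phase.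

How far have the two forming bonds come at the transition state? The two forming bonds have made 28% of their change in bond order at the transition state, on average: by that measure (under 40% early, over 60% late) it is early; where it lies on the way, in per cent of the stretch, is another measure. The path runs in one stage.

The bonds to read now are N5-C4 and N2-N3, the two new bonds of the ring. At 74% of the stretch of the path in which the bonds change the electronic energy at B3LYP-D3(BJ)/def2-SVP in the gas phase is 4.9 kcal/mol above the complex of the two partners, with N5-C4 at 1.52 Å (bond order 0.96), N2-N3 at 1.84 Å (0.81).

The point at 74% of that stretch is not the path's end: its energy stands 36.4 kcal/mol above the minimum at the product end of the path. The step has a reaction energy of -31.5 kcal/mol in electronic energy between the minima at the two ends of the path at B3LYP-D3(BJ)/def2-SVP in the gas phase.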